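`C1COC([C:9](COC/[CH:3]=[CH:7]/[CH:5]=[CH2:8])=[CH2:6])O1`

Student: How far does the barrier of this ring closure differ from one level of theory to the next?

Tutor: Let us start with the bonds. C8-C6 and C3-C9 have to form. None of the bonds breaks outright, but all three double bonds of the chain are involved: C8-C5, C7-C3 and C6-C9 each drop to a single bond, while C5-C7 rises to a double bond.

Now read the structures. In `[CH2:8]=[CH:5]/[CH:7]=[CH:3]/COC[C:9](=[CH2:6])C1OCCO1`, a path runs from C3 through a methylene, an oxygen and a second methylene to C9, and C9 also carries the ring with two oxygens. C3-C9 closes a five-membered ring that holds the chain's oxygen, and C8-C6 closes a six-membered carbon ring. The product `[CH:5]1=[CH:7][C@H:3]2COC[C@@:9]2(C2OCCO2)[CH2:6][CH2:8]1` therefore has two new rings that share C3-C9.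

As drawn, from left to right, this step is an intramolecular Diels-Alder reaction.

The saddle point and the minima on both sides were optimised at B3LYP-D3(BJ)/def2-SVP. Every other level here is a single point on those same geometries. What does the barrier come to at each level? What does the reaction energy come to? And what shift does each level bring against the geometry's own?

Barriers are counted from the reactant at its lowest located minimum; unless something else is named they are given in electronic energy, in the gas phase, at B3LYP-D3(BJ)/def2-SVP. Going through the levels one after another, with the saddle point and the minima on both sides kept as optimised at B3LYP-D3(BJ)/def2-SVP, the barrier in electronic energy above the reactant at its lowest located minimum in the gas phase comes to 19.1 kcal/mol at B3LYP-D3(BJ)/def2-SVP, 26.0 kcal/mol at B3LYP/6-31G(d), 19.2 kcal/mol at B3LYP-D3(BJ)/6-31G(d), 21.4 kcal/mol at M06-2X/6-31G(d), 24.4 kcal/mol at ωB97X-D/6-311+G(d,p) and 25.7 kcal/mol at ωB97X-D/def2-TZVP.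

Now the reaction energies. For the way from `C=C/C=C/COCC(=C)C1OCCO1` to `C1=C[C@H]2COC[C@@]2(C2OCCO2)CC1`, the calculation yields a reaction energy in electronic energy between the separate, relaxed molecules of the two sides at B3LYP-D3(BJ)/def2-SVP in the gas phase that comes to -38.1 kcal/mol. Next in line stands a reaction energy in electronic energy between the separate, relaxed molecules of the two sides at B3LYP/6-31G(d)//B3LYP-D3(BJ)/def2-SVP in the gas phase that comes to -32.2 kcal/mol. Then comes a reaction energy in electronic energy between the separate, relaxed molecules of the two sides at B3LYP-D3(BJ)/6-31G(d)//B3LYP-D3(BJ)/def2-SVP in the gas phase that comes to -37.6 kcal/mol. The sequence continues with a reaction energy in electronic energy between the separate, relaxed molecules of the two sides at M06-2X/6-31G(d)//B3LYP-D3(BJ)/def2-SVP in the gas phase that comes to -43.5 kcal/mol. After that we have a reaction energy in electronic energy between the separate, relaxed molecules of the two sides at ωB97X-D/6-311+G(d,p)//B3LYP-D3(BJ)/def2-SVP in the gas phase that comes to -42.5 kcal/mol. It closes with a reaction energy in electronic energy between the separate, relaxed molecules of the two sides at ωB97X-D/def2-TZVP//B3LYP-D3(BJ)/def2-SVP in the gas phase that comes to -41.0 kcal/mol.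

Return to the barrier and set each single point against the geometry's own level, keeping the same sequence. To begin, going from B3LYP-D3(BJ)/def2-SVP to B3LYP/6-31G(d)//B3LYP-D3(BJ)/def2-SVP, in electronic energy in the gas phase, raises the barrier, counted from the reactant at its lowest located minimum, by 6.9 kcal/mol. Next, going from B3LYP-D3(BJ)/def2-SVP to B3LYP-D3(BJ)/6-31G(d)//B3LYP-D3(BJ)/def2-SVP, in electronic energy in the gas phase, moves the barrier, counted from the reactant at its lowest located minimum, by 0.1 kcal/mol, which counts as about the same. For the third single point, going from B3LYP-D3(BJ)/def2-SVP to M06-2X/6-31G(d)//B3LYP-D3(BJ)/def2-SVP, in electronic energy in the gas phase, raises the barrier, counted from the reactant at its lowest located minimum, by 2.3 kcal/mol. Turning to the fourth, going from B3LYP-D3(BJ)/def2-SVP to ωB97X-D/6-311+G(d,p)//B3LYP-D3(BJ)/def2-SVP, in electronic energy in the gas phase, raises the barrier, counted from the reactant at its lowest located minimum, by 5.3 kcal/mol. Finally, going from B3LYP-D3(BJ)/def2-SVP to ωB97X-D/def2-TZVP//B3LYP-D3(BJ)/def2-SVP, in electronic energy in the gas phase, raises the barrier, counted from the reactant at its lowest located minimum, by 6.6 kcal/mol.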